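`CC[C:7](=[O:9])/[CH:1]=[C:5](/C)[O:2][C:8](=O)COC`

C7 carries an ethyl group and the doubly bound oxygen O9. C5 carries a methyl group and the oxygen O2. Between them stands C1, which bears one hydrogen and is doubly bound to C5. O2 is also bound to the acyl carbon C8, and C8 carries a doubly bound oxygen of its own and a methoxymethyl group. Read from end to end, the chain runs O9, C7, C1, C5, O2, and C8 hangs on its far end. As drawn, the step reads `CC[C:7](=[O:9])/[CH:1]=[C:5](/C)[O:2][C:8](=O)COC>>CC/[C:7]([O:9][C:8](=O)COC)=[CH:1]/[C:5](C)=[O:2]`. The step drawn here, read from left to right, is a 1,5-shift of an acyl group between the two oxygens of an enol ester of a 1,3-dicarbonyl compound.

Which bonds must change? Comparing the two sides of the drawing, O9-C8 forms and O2-C8 breaks. C7-C1 rises to a double bond and C5-O2 rises to a double bond. O9-C7 drops to a single bond and C1-C5 drops to a single bond. C8 keeps its doubly bound oxygen and its methoxymethyl group on both sides. The ethyl group stays on C7 and the methyl group stays on C5. The acyl group thus moves from the oxygen at the methyl end of the chain to the oxygen at the ethyl end.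

How should the transfer run? The forecaster reasoned that it would pass through a single cyclic transition state, with O9 adding to C8 as O2 departs. It judged that O9 would be a weak nucleophile. It thought that a tetrahedral intermediate with strongly separated charges would be unlikely to be a minimum with no polar medium around it. It expected O9-C8 and O2-C8 to change together, in one stage with no distinct addition preceding elimination.

Where on the path should the transition state come? The forecaster argued that reactant and product were the same kind of enol ester. That would leave the reaction close to thermoneutral, and it reasoned that the transition state should sit near the midpoint of the path.

And how high should the barrier be? The forecaster argued that the cyclic geometry would force O9 in at an awkward angle and that the enone would partly lose its conjugation. Both were expected to add to the barrier.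

Now the path itself, followed from the reactant end. Unless something else is named, an energy here is an electronic energy at B3LYP-D3(BJ)/def2-SVP in the gas phase, and a barrier is counted from the minimum at the reactant end of the path. The bond orders are of Wiberg's kind, in the IAO basis and the charges are IAO charges.

What stands around C8 on the way up? The atoms to watch are O9 and O2, each with its distance to C8. 23% into the stretch of the path in which the bonds change, the electronic energy at B3LYP-D3(BJ)/def2-SVP in the gas phase stands at 7.9 kcal/mol above the minimum at the reactant end of the path; O9-C8 is 2.10 Å long (bond order 0.15), O2-C8 is 1.44 Å long (0.85).

Where does the top of the climb lie? The transition state comes at 50% of the stretch of the path in which the bonds change. Concerning the place of the saddle point, the blind forecast that the transition state would be central holds: judged by how far the bond changes have come, the transition state is central.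

How high is that saddle point? The climb to it comes out as a barrier of 14.0 kcal/mol in electronic energy above the minimum at the reactant end of the path at B3LYP-D3(BJ)/def2-SVP in the gas phase. Beside it stands a barrier of 15.6 kcal/mol in electronic energy above the minimum at the reactant end of the path at ωB97M-V/def2-TZVP//B3LYP-D3(BJ)/def2-SVP in the gas phase. On the height: the blind forecast of 28.0 kcal/mol for the barrier in electronic energy above the minimum at the reactant end of the path at B3LYP-D3(BJ)/def2-SVP in the gas phase came out 14.0 kcal/mol too high.

Do O9-C8 and O2-C8 change one after the other, or in the same stretch? O9-C8 reaches half of its change at 50% of the stretch of the path in which the bonds change, and O2-C8 reaches half of its change at 50% of that stretch. O9-C8 and O2-C8 are about equally far along at the transition state. The blind forecast that the two bonds would change together along the path holds: along the path O9-C8 and O2-C8 change together. As for the shape of the path, the forecast that the path would run in one stage holds: along the path the bonds change in one stage.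

What stands around C8 on the far side of the saddle point? The two distances from C8 are again the thing to look at. 100% into the stretch of the path in which the bonds change, the electronic energy at B3LYP-D3(BJ)/def2-SVP in the gas phase stands at 4.8 kcal/mol above the minimum at the reactant end of the path; O9-C8 is 1.41 Å long (bond order 0.91), O2-C8 is 2.40 Å long (0.05). At 100% of that stretch the path is not yet at its end: the energy there lies 3.1 kcal/mol above the minimum at the product end of the path. The calculation gives a reaction energy of 1.7 kcal/mol in electronic energy between the minima at the two ends of the path at B3LYP-D3(BJ)/def2-SVP in the gas phase.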